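Two bonds have to be made in `Br[C:3]([CH:5]=[C:7]=[O:10])=[O:6].C1C[C:4](=[O:8])C1>>Br[C:3]1=[CH:5][C:7](=[O:10])[O:8][C:4]2(CCC2)[O:6]1`, O6-C4 and C7-O8, and none has to be broken. As drawn, from left to right, this step is a [4+2] cycloaddition of an alpha-oxoketene with a carbonyl compound to a 1,3-dioxin-4-one.

What are the two molecules? The open-chain one is built on three carbons. C3 carries bromine and the doubly bonded O6, so it is the carbon of an acid bromide. C5 carries the molecule's one hydrogen and links C3 to C7. C7 is the ketene carbon, drawn with double bonds to C5 and to O10. The other molecule is cyclobutanone. Its carbonyl carbon C4 is a member of the four-membered ring, O8 is doubly bonded to C4, and the ring neighbours of C4 are two methylene groups.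

Which atoms meet? The open-chain molecule reacts through the two ends of the unit O6, C3, C5, C7, and the ketone reacts through both atoms of its carbonyl group. O6-C4 forms between the oxygen on C3 and the ketone's carbon. C7-O8 forms between the ketene carbon and the ketone's oxygen.

What becomes of the double bonds? C4-O8 drops to a single bond. O6-C3 drops to a single bond. C5-C7 drops to a single bond. C3-C5 rises to a double bond. O10-C7 is drawn double on both sides of the reaction.

What is new in the product? A six-membered ring runs through C3, C5, C7, O8, C4 and O6. C4 now bears two ring oxygens and remains in the four-membered ring, so it is a spiro centre shared by the two rings. C3 bears bromine and O6 on its double bond to C5, and C7 bears O10 and O8.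

The geometries come from B3LYP-D3(BJ)/def2-SVP; the barriers, electronic energies in the gas phase, count from the complex of the two partners. From the separated molecules this step's barrier at B3LYP-D3(BJ)/def2-SVP reads -0.8 kcal/mol: the minus sign means that the saddle point lies below them; they first bind to a complex 8.0 kcal/mol below them, and from that complex the barriers here are counted. The depth of the complex is no sharp number here: in a double-zeta basis close partners borrow each other's basis functions, and that lowers both the complex and the transition state by a few kcal/mol against the separated molecules.

+2.2 kcal/mol: by so much this step's barrier moves from B3LYP-D3(BJ)/def2-SVP, 7.2 kcal/mol, to ωB97M-V/def2-TZVP, 9.4 kcal/mol. Eight of ten of the 248 steps of its class computed alike show a move between +2.1 kcal/mol and +3.8 kcal/mol, with a median of +3.2 kcal/mol: this step lies inside that span. Add the class's median to a barrier at B3LYP-D3(BJ)/def2-SVP: in eight of ten or more of these steps the sum lay within 1.1 kcal/mol of the barrier at ωB97M-V/def2-TZVP; on a next step of the class allow for as much. For this step the sum is 10.4 kcal/mol and the barrier at ωB97M-V/def2-TZVP 9.4 kcal/mol: 1.0 kcal/mol apart, within the allowance; without the median added the miss is 2.2 kcal/mol; this step is itself among the 248 steps counted.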